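Exam question: how high is the barrier of this step at each of six levels of theory, and by how much does each level differ from the level at which the structures were optimised?

The bonds change in a ring of five atoms at the saddle point of the reaction as drawn, `[N-:1]=[N+:7]=[O:2].CCO[C:6](C)=[CH2:8]>>CCO[C@@:6]1(C)[N:1]=[N:7][O:2][CH2:8]1`: N1, N7, O2, C8 and C6. As drawn, from left to right, this step is a 1,3-dipolar cycloaddition of nitrous oxide to an alkene. The oxygen end of the three-atom chain, O2, meets the methylene end of the double bond, C8, and O2-C8 forms. The nitrogen end of the chain, N1, meets C6, the carbon that bears the ethoxy and methyl groups, and N1-C6 forms. In the same step C8-C6 drops to a single bond and O2-N7 drops to a single bond.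

The saddle point and the minima on both sides were optimised at B3LYP-D3(BJ)/def2-SVP, and every other level here is a single-point energy on those structures. Here the level is B3LYP-D3(BJ)/def2-SVP in the gas phase, energies are told in electronic energy and a barrier is measured from the separated molecules, save where something else is named.

How high does the saddle point stand? The calculation gives a 29.0 kcal/mol barrier above the separated molecules, in electronic energy at B3LYP-D3(BJ)/def2-SVP in the gas phase. The same structures with the dispersion term left out show a 34.4 kcal/mol barrier above the separated molecules, in electronic energy at B3LYP/def2-SVP//B3LYP-D3(BJ)/def2-SVP in the gas phase. With the dispersion term kept and the basis set changed, the saddle point shows a 26.2 kcal/mol barrier above the separated molecules, in electronic energy at B3LYP-D3(BJ)/6-31G(d)//B3LYP-D3(BJ)/def2-SVP in the gas phase. A second functional, on the basis set of the geometry's own level, brings a 30.0 kcal/mol barrier above the separated molecules, in electronic energy at PBE0-D3(BJ)/def2-SVP//B3LYP-D3(BJ)/def2-SVP in the gas phase. The two remaining levels share a third functional and differ in basis set. One of them comes to a 33.4 kcal/mol barrier above the separated molecules, in electronic energy at M06-2X/6-311+G(d,p)//B3LYP-D3(BJ)/def2-SVP in the gas phase. The other comes to a 37.3 kcal/mol barrier above the separated molecules, in electronic energy at M06-2X/def2-TZVP//B3LYP-D3(BJ)/def2-SVP in the gas phase.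

What separates the two sides, `[N-]=[N+]=O` with `C=C(C)OCC` on the left and `CCO[C@]1(C)CON=N1` on the right? In the same order of levels, the calculation opens with a reaction energy of -3.8 kcal/mol between the separate, relaxed molecules of the two sides, in electronic energy at B3LYP-D3(BJ)/def2-SVP in the gas phase. The dispersion term left out, the figure is a reaction energy of 1.0 kcal/mol between the separate, relaxed molecules of the two sides, in electronic energy at B3LYP/def2-SVP//B3LYP-D3(BJ)/def2-SVP in the gas phase. The changed basis set brings a reaction energy of -9.0 kcal/mol between the separate, relaxed molecules of the two sides, in electronic energy at B3LYP-D3(BJ)/6-31G(d)//B3LYP-D3(BJ)/def2-SVP in the gas phase. The second functional shows a reaction energy of -8.1 kcal/mol between the separate, relaxed molecules of the two sides, in electronic energy at PBE0-D3(BJ)/def2-SVP//B3LYP-D3(BJ)/def2-SVP in the gas phase. The third functional comes to a reaction energy of -10.3 kcal/mol between the separate, relaxed molecules of the two sides, in electronic energy at M06-2X/6-311+G(d,p)//B3LYP-D3(BJ)/def2-SVP in the gas phase with one basis set and a reaction energy of -6.6 kcal/mol between the separate, relaxed molecules of the two sides, in electronic energy at M06-2X/def2-TZVP//B3LYP-D3(BJ)/def2-SVP in the gas phase with the other.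

How far does each barrier stand from that of the geometry's own level? The dispersion term comes up for question here. At B3LYP-D3(BJ)/def2-SVP, in electronic energy, the D3(BJ) dispersion term lowers the barrier, counted from the separated molecules, by 5.4 kcal/mol. For the changed basis set, in electronic energy in the gas phase, the change from B3LYP-D3(BJ)/def2-SVP to B3LYP-D3(BJ)/6-31G(d)//B3LYP-D3(BJ)/def2-SVP lowers the barrier, counted from the separated molecules, by 2.8 kcal/mol. For the second functional, in electronic energy in the gas phase, the change from B3LYP-D3(BJ)/def2-SVP to PBE0-D3(BJ)/def2-SVP//B3LYP-D3(BJ)/def2-SVP moves the barrier, counted from the separated molecules, by 1.0 kcal/mol: the two values count as about the same. For the third functional with its one basis set, in electronic energy in the gas phase, the change from B3LYP-D3(BJ)/def2-SVP to M06-2X/6-311+G(d,p)//B3LYP-D3(BJ)/def2-SVP raises the barrier, counted from the separated molecules, by 4.4 kcal/mol. For the same functional with its other basis set, in electronic energy in the gas phase, the change from B3LYP-D3(BJ)/def2-SVP to M06-2X/def2-TZVP//B3LYP-D3(BJ)/def2-SVP raises the barrier, counted from the separated molecules, by 8.3 kcal/mol.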